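`COC(=O)C[N+:8](=[CH2:7])[O-:3].CCOC[C:5]#[CH:6]`

I start with the ring. Five reacting atoms make it up: C7, N8, O3, C6 and C5. I write the reaction out as drawn: `COC(=O)C[N+:8](=[CH2:7])[O-:3].CCOC[C:5]#[CH:6]>>CCOC[C:5]1=[CH:6][O:3][N:8](CC(=O)OC)[CH2:7]1`. As drawn, from left to right, this step is a 1,3-dipolar cycloaddition of a nitrone to an alkyne.

Now I read the partners atom by atom. In the nitrone, C7 is a methylene end, double-bonded to N8. N8 carries the formal positive charge. O3 is bonded to N8 and carries the formal negative charge. The third substituent on N8 is a methylene group linked to the methyl ester group. In the alkyne, C5 and C6 share the triple bond. C6 bears one hydrogen. C5 bears the ethoxymethyl group. That group stays outside the ring, and so does the ester arm on N8.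

Now the bonds. Two bonds form: C7-C5 and O3-C6. C7 joins C5 and O3 joins C6, so a ring closes. C7-N8 drops to a single bond. C5-C6 goes from triple to double as drawn, and it stays in the ring. N8-O3 is drawn single on both sides. The drawn product carries no formal charges.

Two things are open for me: where the transition state lies on the path, and how high it stands. I fix my terms. Energies are given in electronic energy at B3LYP-D3(BJ)/def2-SVP in the gas phase and a barrier is counted from the complex of the two partners, unless something else is named. Also, by bond order is meant the Wiberg bond order in the IAO basis.

I follow the path from the reactant end. I watch C7-C5 and O3-C6: 26% of the way along the stretch of the path in which the bonds change, the electronic energy at B3LYP-D3(BJ)/def2-SVP in the gas phase lies 10.1 kcal/mol above the complex of the two partners; C7-C5 measures 2.40 Å (bond order 0.17), O3-C6 measures 2.27 Å (0.17).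

Where does the transition state lie? The transition state is reached at 40% of the stretch of the path in which the bonds change.

How high does it stand? The climb comes out as a 12.1 kcal/mol barrier at B3LYP-D3(BJ)/def2-SVP in the gas phase, in electronic energy, above the complex of the two partners. Beside it stands a 15.5 kcal/mol barrier at ωB97M-V/def2-TZVP//B3LYP-D3(BJ)/def2-SVP in the gas phase, in electronic energy, above the complex of the two partners.

How far have the two forming bonds come at that saddle point? The two forming bonds have made 31% of their change in bond order at the transition state, on average: by that measure (under 40% early, over 60% late) it is early; where it lies on the way, in per cent of the stretch, is another measure. The path has a single stage.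

I look at C7-C5 and O3-C6 once more: 97% of the way along the stretch of the path in which the bonds change, the electronic energy at B3LYP-D3(BJ)/def2-SVP in the gas phase lies 32.9 kcal/mol below the complex of the two partners; C7-C5 measures 1.57 Å (bond order 0.95), O3-C6 measures 1.48 Å (0.96).

From the point at 97% of that stretch the energy has 12.5 kcal/mol yet to fall to the minimum at the product end of the path. The calculation gives a reaction energy of -45.4 kcal/mol at B3LYP-D3(BJ)/def2-SVP in the gas phase, in electronic energy, between the minima at the two ends of the path.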